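Notes to self, two reactions: the cyclopropyl member, `FC(F)(F)[C:1]1=[CH:9][C@@H:4](C2CC2)[O:8]1>>FC(F)(F)[C:1](/[CH:9]=[CH:4]/C1CC1)=[O:8]`, and the phenyl member, `FC(F)(F)[C:1]1=[CH:9][C@@H:4](c2ccccc2)[O:8]1>>FC(F)(F)[C:1](/[CH:9]=[CH:4]/c1ccccc1)=[O:8]`.

Taken from left to right as drawn, the one reaction is a four-electron ring opening of a 2H-oxete and so is the other.

One group is swapped between the two: the cyclopropyl member has a cyclopropyl ring on C4, and the phenyl member has a phenyl ring on C4. Left-hand side, both members: a four-membered ring of C1, C9, C4 and O8. C1 carries the trifluoromethyl group and is double-bonded to C9, O8 links C1 to C4, and C4 is the ring's saturated carbon, with one hydrogen and the varied group. Right-hand side, both members: an open chain, a trifluoromethyl ketone with C1 as its carbonyl carbon and O8 as its carbonyl oxygen, and with C9 and C4 as a carbon-carbon double bond attached to C1. Bond changes, same atoms in both members: O8-C4 breaks, and the ring is gone. O8-C1 is single on the left and double on the right. C9-C4 is single on the left and double on the right. C1-C9 is double on the left and single on the right. The varied group sits directly on C4, an atom whose bonds change: on the left-hand side C4 holds it in the ring, next to O8, and on the right-hand side C4 holds it at the chain's end.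

Only the kind of energy changes; level and medium stay B3LYP-D3(BJ)/def2-SVP and the gas phase; right-hand side less left-hand side, taken between the reactant and the product, each at its lowest located minimum: that is either member's reaction energy; the structures of reactants and products were optimised once, at B3LYP-D3(BJ)/def2-SVP, and their harmonic frequencies come from that level too; lower means further towards the negative; at 1.0 kcal/mol or less apart, two reaction energies are too close to call; the conditions behind a free energy are an ideal gas at 1 atm for each molecule, and 298.15 K.

For the reaction energy in electronic energy the calculation returns -30.8 kcal/mol for the cyclopropyl member and -33.3 kcal/mol for the phenyl member: a difference of 2.5 kcal/mol, and the phenyl member lies lower.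

The reaction energies in free energy are -32.3 kcal/mol (the cyclopropyl member) and -34.1 kcal/mol (the phenyl member); the difference comes to 1.8 kcal/mol, and the lower value belongs to the phenyl member.

The difference, the phenyl member's reaction energy less the cyclopropyl member's, is itself a reaction energy: that of a formal exchange, the phenyl member's reaction run forwards and the cyclopropyl member's run backwards.

As the kind of energy changes, the cyclopropyl member's reaction energy shifts by -1.5 kcal/mol, the phenyl member's by -0.8 kcal/mol; the difference between the two changes by 0.7 kcal/mol, from -2.5 kcal/mol to -1.8 kcal/mol.

In this class, where 368 pairs of 264 reactions are counted, the median sizes are 1.4 kcal/mol for the shift of a reaction energy and 0.4 kcal/mol for the change of a difference; in eight pairs out of ten the change stays at 0.7 kcal/mol or less; a lower member is named in electronic energy in 303 pairs; in free energy that member stays lower in 290, gives way in none, and the call is too close in 13; this pair is part of that count.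

On a further pair from this class, no correction is applied: the difference in electronic energy is taken over in free energy, and eight times out of ten that misses by 0.7 kcal/mol or less; in 290 of the 303 ranked pairs the lower member stays the same; one reaction energy alone shifts by 1.4 kcal/mol in the median, at least double the 0.4 kcal/mol of a difference; the 0.7 kcal/mol reflects how the differences scatter, not how accurate the harmonic treatment is.

Held against that rule, this pair's difference changes by 0.7 kcal/mol, within the rule's 0.7 kcal/mol; the phenyl member stays the lower member, in electronic energy and in free energy.

How often such an estimate holds was counted on some computed cases of the class; for further cases it may hold less often.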